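Start with what the drawing shows. `O=[C:1]1[O:7][CH2:6][C@H:9]1OC(F)(F)F` is a four-membered ring of C1, O7, C6 and C9. C1 carries the carbonyl oxygen, C6 is a methylene group bound to O7, and C9, next to C1, carries a hydrogen and the trifluoromethoxy group. The products are `O=[C:1]=[O:7]` and `[CH2:6]=[CH:9]OC(F)(F)F`. What has to happen to get there? Two bonds break, C9-C1 and C6-O7. C9-C6 rises to a double bond, and O7-C1 rises to a double bond. The ring is gone, and the trifluoromethoxy group stays on C9.

The drawing gives no energies, and a sceptic has questions. How high does the saddle point between these structures lie? How much energy separates the two sides? And does a barrier quoted at one level stand unchanged at another? Each answer rests on structures, so those come first. The saddle point and the minima on both sides were optimised at B3LYP-D3(BJ)/def2-SVP in the gas phase, and every other level here is a single point on those geometries. The level is B3LYP-D3(BJ)/def2-SVP in the gas phase and the energies are given in electronic energy, unless something else is named; a barrier is counted from the reactant at its lowest located minimum.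

First, the height. On these structures the calculation arrives at a 43.1 kcal/mol barrier in electronic energy above the reactant at its lowest located minimum at B3LYP-D3(BJ)/def2-SVP in the gas phase. That number belongs to one level. What do others make of the same geometries? The first single point brings a 48.2 kcal/mol barrier in electronic energy above the reactant at its lowest located minimum at PBE0-D3(BJ)/def2-SVP//B3LYP-D3(BJ)/def2-SVP in the gas phase. Next comes a 48.6 kcal/mol barrier in electronic energy above the reactant at its lowest located minimum at M06-2X/def2-TZVP//B3LYP-D3(BJ)/def2-SVP in the gas phase. The last single point brings a 47.6 kcal/mol barrier in electronic energy above the reactant at its lowest located minimum at ωB97M-V/def2-TZVP//B3LYP-D3(BJ)/def2-SVP in the gas phase.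

Now the energy between the two sides. The calculation assigns the step a reaction energy in electronic energy between the separate, relaxed molecules of the two sides at B3LYP-D3(BJ)/def2-SVP in the gas phase that comes to -16.7 kcal/mol. The first single point assigns it a reaction energy in electronic energy between the separate, relaxed molecules of the two sides at PBE0-D3(BJ)/def2-SVP//B3LYP-D3(BJ)/def2-SVP in the gas phase that comes to -10.3 kcal/mol. Next stands a reaction energy in electronic energy between the separate, relaxed molecules of the two sides at M06-2X/def2-TZVP//B3LYP-D3(BJ)/def2-SVP in the gas phase that comes to -17.7 kcal/mol. The last single point brings a reaction energy in electronic energy between the separate, relaxed molecules of the two sides at ωB97M-V/def2-TZVP//B3LYP-D3(BJ)/def2-SVP in the gas phase that comes to -16.4 kcal/mol.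

A sceptic still wants each barrier stated as a difference from the level that found the geometry. In electronic energy in the gas phase, the change from B3LYP-D3(BJ)/def2-SVP to PBE0-D3(BJ)/def2-SVP//B3LYP-D3(BJ)/def2-SVP raises the barrier, counted from the reactant at its lowest located minimum, by 5.1 kcal/mol. The same question goes to the next level. In electronic energy in the gas phase, the change from B3LYP-D3(BJ)/def2-SVP to M06-2X/def2-TZVP//B3LYP-D3(BJ)/def2-SVP raises the barrier, counted from the reactant at its lowest located minimum, by 5.5 kcal/mol. And it goes to the last one. In electronic energy in the gas phase, the change from B3LYP-D3(BJ)/def2-SVP to ωB97M-V/def2-TZVP//B3LYP-D3(BJ)/def2-SVP raises the barrier, counted from the reactant at its lowest located minimum, by 4.4 kcal/mol.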